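The ring in which the bonds change holds five atoms, labelled in the reaction as drawn: `COC(=O)[CH:3]=[N+:8]=[N-:9].Fc1cc(F)cc(C[C:2]#[CH:4])c1>>COC(=O)[C@@H:3]1[N:8]=[N:9][C:2](Cc2cc(F)cc(F)c2)=[CH:4]1`. Three of them, C3, N8 and N9, come from `COC(=O)[CH:3]=[N+:8]=[N-:9]`, and two, C2 and C4, come from `[CH:4]#[C:2]Cc1cc(F)cc(F)c1`. The step drawn here, read from left to right, is a 1,3-dipolar cycloaddition of a diazo compound to an alkyne. In the diazo compound, C3 carries one hydrogen and the ester group and is doubly bonded to N8, which bears the formal positive charge; N8 is in turn doubly bonded to N9, which bears the formal negative charge. In the alkyne, C4 is the terminal carbon with its hydrogen, and C2, joined to C4 by the triple bond, carries a methylene group that links it to a benzene ring with two fluorine atoms. Two bonds form: C3-C4 and N9-C2. C3-N8 drops to a single bond, and the triple bond C4-C2 becomes a double bond. The product `COC(=O)[C@H:3]1[CH:4]=[C:2](Cc2cc(F)cc(F)c2)[N:9]=[N:8]1` has its ring running from C3 through N8, N9, C2 and C4 back to C3, and C3 there is a ring carbon with four single bonds, to hydrogen, to the ester carbon, to N8 and to C4. The formal charges of the diazo compound are gone from this drawing.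

Two conventions apply from here on. Throughout, unless something else is named, barriers are counted from the complex of the two partners and given in electronic energy, in the gas phase, at B3LYP-D3(BJ)/def2-SVP. Likewise, the charges are IAO charges and the bond orders are of Wiberg's kind, in the IAO basis. What separates C3 from C4, and N9 from C2, near the start of the stretch in which the bonds change? The point at 4% of the stretch of the path in which the bonds change has an electronic energy at B3LYP-D3(BJ)/def2-SVP in the gas phase of 12.6 kcal/mol above the complex of the two partners, with 2.52 Å for C3-C4 (bond order 0.07), 2.54 Å for N9-C2 (0.06). How high is the barrier? The climb comes out as a barrier of 21.1 kcal/mol in electronic energy above the complex of the two partners at B3LYP-D3(BJ)/def2-SVP in the gas phase. Right beside it stands a barrier of 23.6 kcal/mol in electronic energy above the complex of the two partners at ωB97M-V/def2-TZVP//B3LYP-D3(BJ)/def2-SVP in the gas phase. Where on the path does the transition state lie? The transition state lies at 33% of the stretch of the path in which the bonds change. Is that transition state early or late? Early or late is judged here by the bond orders: on average the two forming bonds have come 29% of their way at the transition state (early under 40%, late over 60%), which makes it early; the place on the way, in per cent of the stretch, is a second measure. At the transition state the carbonyl group on C3 is s-trans, with its oxygen on the side of its bond to C3 away from the double bond C3-N8. Along the path the bonds change in one stage. Past the transition state, the atoms to look at are again C3, C4, N9 and C2. The point at 52% of the stretch of the path in which the bonds change has an electronic energy at B3LYP-D3(BJ)/def2-SVP in the gas phase of 14.3 kcal/mol above the complex of the two partners, with 1.97 Å for C3-C4 (bond order 0.62), 2.08 Å for N9-C2 (0.53). At 52% of that stretch the path is not yet at its end: the energy there lies 53.8 kcal/mol above the minimum at the product end of the path. The calculation gives a reaction energy of -39.5 kcal/mol in electronic energy between the minima at the two ends of the path at B3LYP-D3(BJ)/def2-SVP in the gas phase.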